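`c1coc(/[CH:5]=[CH:6]\[CH2:9][O:2][C:1]#[N:4])c1`

The reactant carries a furan ring on C5, and C5 is joined by a double bond to C6. Next to C6 stands the methylene carbon C9, which bears O2 of a cyanate group; O2 is bonded to C1, and C1 is triply bonded to N4. The reaction as drawn is `c1coc(/[CH:5]=[CH:6]\[CH2:9][O:2][C:1]#[N:4])c1>>c1coc([C@@H:5]([N:4]=[C:1]=[O:2])[CH:6]=[CH2:9])c1`. As drawn, from left to right, this step is a [3,3]-sigmatropic rearrangement of an allylic cyanate or thiocyanate to an isocyanate or isothiocyanate. As drawn, N4-C5 forms and O2-C9 breaks. C6-C9 rises to a double bond, C5-C6 drops to a single bond and C1-O2 rises to a double bond, while the triple bond between C1 and N4 becomes a double bond. C5 then bears the furan ring, N4 of the isocyanate group and C6 of a terminal alkene.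

The forecaster reasoned that the electrons would reorganise cyclically in one ring of C1, O2, C9, C6, C5 and N4. It concluded that no intermediate would be needed and that one concerted motion through a single transition state should do. The forecaster argued that the furyl group on C5 could stabilise positive character at that carbon. It expected the allyl part and the cyanate part to come partly apart at the transition state. It reasoned that the emerging cyanate anion would be strongly delocalised and that O2-C9 should therefore break ahead of the formation of N4-C5. The forecaster judged that the conversion of cyanate to isocyanate would be strongly downhill. It reasoned that this should keep the barrier down and that the furyl group should lower it further. It expected the transition state to be central in structure, roughly midway.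

Energies are given in electronic energy at B3LYP-D3(BJ)/def2-SVP in the gas phase and a barrier is counted from the minimum at the reactant end of the path, unless something else is named. Bond orders are Wiberg bond orders in the IAO basis.

Where on the path does the transition state lie? The transition state comes at 29% of the stretch of the path in which the bonds change. Attention goes to N4-C5 and O2-C9: 29% into the stretch of the path in which the bonds change, the electronic energy at B3LYP-D3(BJ)/def2-SVP in the gas phase stands at 13.9 kcal/mol above the minimum at the reactant end of the path; N4-C5 is 2.58 Å long (bond order 0.12), O2-C9 is 2.12 Å long (0.29). As to the place of this saddle point, the blind forecast that the transition state would be central does not hold: at the transition state the two forming and breaking bonds stand, on average, at 39% of their change in bond order; under 40% counts as early and over 60% as late, so it is early; the per cent of the stretch measures something else, the place on the way.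

The climb comes out as a barrier of 18.8 kcal/mol at ωB97M-V/def2-TZVP//B3LYP-D3(BJ)/def2-SVP in the gas phase, in electronic energy, above the minimum at the reactant end of the path. The profile along the path has a barrier of 13.9 kcal/mol at B3LYP-D3(BJ)/def2-SVP in the gas phase, in electronic energy, above the minimum at the reactant end of the path. The blind forecast of 20.0 kcal/mol for the barrier in electronic energy above the minimum at the reactant end of the path at B3LYP-D3(BJ)/def2-SVP in the gas phase proved 6.1 kcal/mol too high.

Do N4-C5 and O2-C9 change together or one after the other? The blind forecast that O2-C9 would change before N4-C5 along the path holds: along the path O2-C9 changes before N4-C5. O2-C9 reaches half of its change at 20% of the stretch of the path in which the bonds change. N4-C5 reaches half of its change at 65% of that stretch. The blind forecast that the path would run in one stage holds: along the path the bonds change in one stage.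

Then attention returns to N4-C5 and O2-C9: 98% into the stretch of the path in which the bonds change, the electronic energy at B3LYP-D3(BJ)/def2-SVP in the gas phase stands at 12.8 kcal/mol below the minimum at the reactant end of the path; N4-C5 is 1.51 Å long (bond order 0.88), O2-C9 is 2.98 Å long (0.01). At 98% of that stretch the path is not yet at its end: the energy there lies 10.2 kcal/mol above the minimum at the product end of the path. The step has a reaction energy of -23.0 kcal/mol at B3LYP-D3(BJ)/def2-SVP in the gas phase, in electronic energy, between the minima at the two ends of the path.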